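Both paths set out from one ring and both shed the same small molecule, so what exactly differs between them? Start with what can be read off the drawing. The ring of `CC(C)C1=CCN=N[C@@H]1C` has six members, four carbons and two nitrogens. The ring of `CC(C)C1=CCN=N[C@H]1C` has the same atoms in the same order, drawn with the opposite sense at its one stereocentre. The two are mirror images, and either enantiomer can take either path. The labels make the connections plain in `CC(C)[C:5]1=[CH:6][CH2:8][N:3]=[N:9][C@@H:2]1C`. C2 carries the methyl group and is bonded to N9 and to C5. C5 carries the isopropyl group and is double-bonded to C6. C6 is joined to the methylene carbon C8, C8 is bonded to N3, and N3 is double-bonded to N9.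

Which bonds have to change? The list is the same on both paths. C8-N3 breaks and C2-N9 breaks. N9-N3 rises to a triple bond, and `N#N` leaves. C8-C6 rises to a double bond, C5-C2 rises to a double bond, and C6-C5 drops to a single bond. The fork lies in the name of the C5-C2 double bond of the diene: `C=C/C(=C/C)C(C)C` is the E-alkene and `C=C/C(=C\C)C(C)C` is the Z-alkene. These are the E-alkene path, `CC(C)[C:5]1=[CH:6][CH2:8][N:3]=[N:9][C@@H:2]1C>>CC(C)/[C:5]([CH:6]=[CH2:8])=[CH:2]\C.[N:3]#[N:9]`, and the Z-alkene path, `CC(C)[C:5]1=[CH:6][CH2:8][N:3]=[N:9][C@H:2]1C>>CC(C)/[C:5]([CH:6]=[CH2:8])=[CH:2]/C.[N:3]#[N:9]`.

That leaves open questions, and each needs its own measure. Do the two breaking bonds go at one pace, or does one run in front? How high is each barrier? Do the products differ in energy? For the first question a scale is needed, and here the bond orders are of Wiberg's kind, in the IAO basis, at B3LYP-D3(BJ)/def2-SVP.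

Take the E-alkene path and look at its saddle point: at the E-alkene transition state, C2-N9 and C8-N3 are about equally far along. Now the same inspection on the other path: at the Z-alkene transition state, C8-N3 and C2-N9 are about equally far along.

None of this carries an energy yet, and an energy is meaningless until its terms are fixed. Energies are given in electronic energy at ωB97M-V/def2-TZVP//B3LYP-D3(BJ)/def2-SVP in the gas phase, unless something else is named, and a barrier is counted from the reactant at its lowest located minimum. Now the height of the two saddle points can be asked for. For the pair of transition states, going from the E-alkene path to the Z-alkene path raises the barrier in electronic energy above the reactant at its lowest located minimum at ωB97M-V/def2-TZVP//B3LYP-D3(BJ)/def2-SVP in the gas phase by 4.6 kcal/mol, from 12.5 kcal/mol to 17.1 kcal/mol. Which of the two does the calculation favour? The E-alkene path is favoured over the Z-alkene path, of the paths computed.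

A gap alone names no source, so what can be compared at the two saddle points? The overall progress of the bond breaking is the obvious thing to inspect. The two paths are about the same in the mean share of their change in bond order that the two breaking bonds have made, the share of its change in bond order that C2-N9 has made and the synchronicity, all at the transition state. One bond remains to be inspected on its own, and that is C8-N3: the share of its change in bond order that C8-N3 has made at the Z-alkene transition state, 43%, is larger than that at the E-alkene transition state, 36%.

What about the end of each path, where the diene and the small molecule have parted? For the two product sides, the reaction energy in electronic energy between the separate, relaxed molecules of the two sides at ωB97M-V/def2-TZVP//B3LYP-D3(BJ)/def2-SVP in the gas phase on the Z-alkene path, -33.8 kcal/mol, is lower than that on the E-alkene path, -32.2 kcal/mol.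

One last check concerns the method that produced the geometries. How high do the two barriers stand there? The barrier in electronic energy above the reactant at its lowest located minimum at B3LYP-D3(BJ)/def2-SVP in the gas phase on the E-alkene path, 9.5 kcal/mol, is lower than that on the Z-alkene path, 13.1 kcal/mol.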